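`C/[N+:7]([CH2-:9])=[CH:8]/C#N.C1CC1[C:1]#[CH:6]`

Before any number is trusted, what has to happen to the atoms? Two bonds have to be made: C8-C1 forms and C9-C6 forms. The starting molecules are `C/[N+:7]([CH2-:9])=[CH:8]/C#N` and `C1CC1[C:1]#[CH:6]`, and the whole change is written `C/[N+:7]([CH2-:9])=[CH:8]/C#N.C1CC1[C:1]#[CH:6]>>C[N:7]1[CH2:9][CH:6]=[C:1](C2CC2)[C@H:8]1C#N`. In the charged molecule N7 carries a methyl group and a positive formal charge; it lies between C9, a methylene end with a negative formal charge, and C8, which bears the cyano group. In the alkyne C1 holds the cyclopropyl ring and C6 holds a hydrogen. Both ends of one molecule join both ends of the other, so a ring closes. The product `C[N:7]1[CH2:9][CH:6]=[C:1](C2CC2)[C@H:8]1C#N` contains a five-membered ring made of N7, C9, C6, C1 and C8. No bond is broken outright. C1-C6 drops to a double bond, N7-C8 drops to a single bond, and C9-N7 is still drawn single in the product.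

What must be known next? How high does the saddle point stand above the two separate molecules, and how does that height depend on the level chosen to evaluate it? The saddle point and the minima on both sides were optimised at B3LYP-D3(BJ)/def2-SVP; every other level is a single point on those structures. A convention comes before any energy: unless something else is named, an energy here is an electronic energy at B3LYP-D3(BJ)/def2-SVP in the gas phase, and a barrier is counted from the separated molecules.

What does a change of level do to the barrier? For one alternative, going from B3LYP-D3(BJ)/def2-SVP to ωB97M-V/def2-TZVP//B3LYP-D3(BJ)/def2-SVP, in electronic energy in the gas phase, raises the barrier, counted from the separated molecules, by 2.8 kcal/mol. For the other, going from B3LYP-D3(BJ)/def2-SVP to ωB97X-D/def2-TZVP//B3LYP-D3(BJ)/def2-SVP, in electronic energy in the gas phase, raises the barrier, counted from the separated molecules, by 4.5 kcal/mol.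

Where do the barriers themselves stand? Side by side, on the geometries optimised at B3LYP-D3(BJ)/def2-SVP, the saddle point's and those of the minima on both sides, the barrier in electronic energy above the separated molecules in the gas phase comes to 1.3 kcal/mol at B3LYP-D3(BJ)/def2-SVP, 4.1 kcal/mol at ωB97M-V/def2-TZVP and 5.8 kcal/mol at ωB97X-D/def2-TZVP.

What of the energy between the two sides? At the level of the geometries the computed result is a -73.0 kcal/mol reaction energy in electronic energy between the separate, relaxed molecules of the two sides at B3LYP-D3(BJ)/def2-SVP in the gas phase. The single points on the same structures yield a -76.8 kcal/mol reaction energy in electronic energy between the separate, relaxed molecules of the two sides at ωB97M-V/def2-TZVP//B3LYP-D3(BJ)/def2-SVP in the gas phase. With the remaining level the calculation arrives at a -75.4 kcal/mol reaction energy in electronic energy between the separate, relaxed molecules of the two sides at ωB97X-D/def2-TZVP//B3LYP-D3(BJ)/def2-SVP in the gas phase.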